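`C[C@@]1(c2ccccc2)C[C@@H:3]2[C:8](=O)[O:4][C@H:9]1[CH:7]=[CH:6]2`

As drawn, the bridgehead C9 carries a hydrogen and the ring oxygen O4 and stands next to a quaternary carbon bearing a methyl group and a phenyl group, while the bridgehead C3 carries a hydrogen and the carbonyl carbon C8 and stands next to a methylene group: `C[C@@]1(c2ccccc2)C[C@@H:3]2[C:8](=O)[O:4][C@H:9]1[CH:7]=[CH:6]2>>O=[C:8]=[O:4].C[C@@]1(c2ccccc2)C[CH:3]=[CH:6][CH:7]=[CH:9]1`.

As drawn, from left to right, this step is a retro-Diels-Alder loss of carbon dioxide from the bicyclic adduct of a 2-pyrone and an alkene.

The reactant has three two-atom bridges between C3 and C9. One is the ester unit, in which C8 bears the carbonyl oxygen and is bonded to O4. The second is the double bond C6-C7, with C6 bonded to C3 and C7 bonded to C9, and each of these two alkene carbons bears one hydrogen. The methylene group and the quaternary carbon, bonded to each other, form the third bridge.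

Two bonds break: C3-C8 and C9-O4. The ester bridge leaves as carbon dioxide, where O4-C8 rises to a double bond and C8 now bears two double bonds to oxygen. In the remaining carbocycle, C3-C6 rises to a double bond, C7-C9 rises to a double bond, and C6-C7 drops to a single bond. The product is a six-membered ring with a conjugated diene running from C3 to C9, and each of these two end atoms now bears a double bond in place of its bond to the ester bridge.

On geometries from B3LYP-D3(BJ)/def2-SVP throughout: electronic energies in the gas phase, with barriers from the reactant at its lowest located minimum.

The barrier of this step: 40.1 kcal/mol at M06-2X/def2-TZVP; 39.7 kcal/mol at ωB97M-V/def2-TZVP; the move, -0.4 kcal/mol.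

That move has a median of -0.5 kcal/mol in its class (244 steps computed alike) and runs from -0.7 kcal/mol to -0.2 kcal/mol in eight of ten: this step lies inside that span.

Take the barrier at M06-2X/def2-TZVP of a next step computed alike and add the median of its class; the barrier at ωB97M-V/def2-TZVP should lie within 0.3 kcal/mol of that: of the steps counted, eight of ten or more bear that out.

If nothing is added, this step's barrier at M06-2X/def2-TZVP is 0.4 kcal/mol off the one at ωB97M-V/def2-TZVP; the sum with the median, 39.6 kcal/mol, is 0.1 kcal/mol off, within the allowance.

The 244 steps counted include this step.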